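Let us begin with the bonds, and read them off the two drawings. The reactant `N[c:7]1[cH:2][nH:1][c:5](O)[cH:4]1` is a five-membered ring made of N1, C2, C7, C4 and C5; with labels it is `N[c:7]1[cH:4][c:5](O)[nH:1][cH:2]1`. C7 carries the amino group, C5 carries the hydroxyl group, and N1 sits between C2 and C5. The product is `N[C:7]1=[CH:4][C:5]2(O)[CH:2]1[NH:1]2`. What has to happen to get from the one to the other? One new bond, C5-C2, forms across the ring. N1 is joined to both ends of it, so a three-membered ring of N1, C2 and C5 closes, and a four-membered ring of C2, C7, C4 and C5 is left beside it. The two rings are fused along the new bond. In the product drawing C7-C4 is the one double bond that remains. Nothing is drawn as breaking. At the saddle point the reacting atoms C2 and C5 form a ring of three atoms with the bridging nitrogen.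

Which other reactions change the same bonds, and what can they tell us about this one before we compute anything for it?

The class is defined by the bonds that form and change their bond order (C5-C2 forms, and C5-C4 and N1-C5 and C7-C4 and C7-C2 change their bond order), by one reactant molecule and by the RGD1 data set, computed anew at B3LYP-D3(BJ)/def2-SVP; nothing else is shared by rule. The numbers of the class are counted over the 37 reactions of this class from the RGD1 data set that we have computed anew, each with a path of our own that joins its two ends.

Now we need energies, and a convention for them: barriers are counted from the minimum at the reactant end of the path; unless something else is named they are given in electronic energy, in the gas phase, at ωB97M-V/def2-TZVP//B3LYP-D3(BJ)/def2-SVP. How high do the barriers of this set lie? Over these reactions we find a median barrier of the class of 84.2 kcal/mol in electronic energy above the minimum at the reactant end of the path. That median is our anchor; it is not this reaction's barrier. Toward the bottom of the spread stands a 10th-percentile barrier of the class of 80.1 kcal/mol.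

What does the card say for our own molecule, when our molecule is kept out of the count? Here the class card's estimate of 83.5 kcal/mol for the barrier in electronic energy above the minimum at the reactant end of the path at ωB97M-V/def2-TZVP//B3LYP-D3(BJ)/def2-SVP in the gas phase, made without this reaction, came out 1.8 kcal/mol too low. How good is such a left-out median across the set? The test gives a mean absolute error of 6.6 kcal/mol for the card's own estimate of the barrier in electronic energy (the median of the other members), each member left out in turn. Counted another way, for 16% of the members the left-out estimate lies within two kcal/mol of the calculated barrier.

Then we turn to the reaction itself. Its own path yields a barrier of 85.3 kcal/mol in electronic energy above the minimum at the reactant end of the path at ωB97M-V/def2-TZVP//B3LYP-D3(BJ)/def2-SVP in the gas phase. And where does the bicyclic product end up? The two ends of the path are separated by a reaction energy of 67.5 kcal/mol in electronic energy between the minima at the two ends of the path at ωB97M-V/def2-TZVP//B3LYP-D3(BJ)/def2-SVP in the gas phase. As for where the saddle point lies along the way, this is a central transition state.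

The lengths remain. How far apart are C5 and C2 when the new bond is being made? Across the set the saddle points show a median C5-C2 length of 1.88 Å at the transition states of the class, framed by a 10th-percentile C5-C2 length of 1.85 Å and a 90th-percentile C5-C2 length of 1.94 Å. For our molecule, the class card's estimate of 1.89 Å for C5-C2 at the transition state, made without this reaction, came out 0.01 Å too long. The optimised saddle point of this reaction has C5-C2 at 1.88 Å at the transition state.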